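What sits on and next to the reacting atoms in `CC(C)(C=O)[C:5]#[CH:2].C[S:6][OH:7]>>CC(C)(C=O)[C:5](=[CH2:2])[S@@:6](C)=[O:7]`? In the alkyne, the terminal carbon C2 carries one hydrogen and is joined by the triple bond to C5. C5 carries a quaternary carbon, which bears two methyl groups and a formyl group. In the other molecule, S6 carries a methyl group and O7, and O7 carries H7.

The step drawn here, read from left to right, is a syn addition of a sulfenic acid to an alkyne over five centres, giving the vinyl sulfoxide.

Which bonds change, and between which atoms? Two bonds form. C5-S6 joins the sulfur to the inner alkyne carbon, the one next to the quaternary carbon, and C2-H7 joins the hydrogen to the terminal carbon. One bond breaks, O7-H7. C2-C5, drawn triple in the alkyne, is drawn double in the product.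

What is new in the product? C2 is now a methylene end, and C5 bears S6 beside the quaternary carbon. S6 now bears C5, and its bond to O7 is drawn double; O7 carries no hydrogen.

B3LYP-D3(BJ)/def2-SVP, gas phase, for energies, geometries and harmonic frequencies alike; in this class two molecules meet at the saddle point, and both barriers count from the separated molecules. Vibrations keep half a quantum each even at absolute zero: the zero-point energy; its change on the way to the saddle point goes into the barrier. For this step the calculation gives 6.2 kcal/mol in electronic energy and 4.8 kcal/mol with zero-point energy: its correction is -1.4 kcal/mol. With 338 of the class's steps counted the median correction is -1.3 kcal/mol; four in five range from -1.6 kcal/mol to -0.7 kcal/mol; the step told here lies inside that range. Taking 1.3 kcal/mol off the electronic barrier of each of these steps gave the one with zero-point energy to within 0.6 kcal/mol in at least four cases in five: the margin to keep. Tried on this step: 6.2 kcal/mol with 1.3 kcal/mol taken off comes to 4.9 kcal/mol; the calculation gives 4.8 kcal/mol: 0.1 kcal/mol off, inside the margin.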